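The bonds of this step change in a ring of six reacting atoms, which has the shape of a boat at the saddle point; the reaction as drawn is `C[C:5]([O:4][C@H:3](C1CCC1)[CH:6]=[CH2:7])=[CH2:8]>>C[C:5](=[O:4])[CH2:8][CH2:7]/[CH:6]=[CH:3]/C1CCC1`. Going round that ring from the methylene end, the atoms are C8, C5, O4, C3, C6 and C7.

In the reactant, C5 carries a methyl group, stands in a double bond to the terminal carbon C8 and holds a single bond to the oxygen O4, and this arrangement is an enol ether. O4 is bonded in turn to C3, a stereocentre that bears one hydrogen, a cyclobutyl group and the vinyl group made up of C6 and C7. Read as an open chain, the six atoms end in a carbon-carbon double bond on each side, and the middle link of the chain is the single bond from O4 to C3. The two end carbons, C8 and C7, share no bond in the reactant.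

In the product, those two carbons are joined as neighbouring methylene groups. The oxygen now belongs to a ketone carbonyl group on C5, which keeps its methyl group. At the far end of the new chain, C6 and C3 form the alkene, drawn trans, and the stereocentre of the reactant is gone. The four-membered ring stays intact on C3 and takes no part in the bond changes. Nothing is added or lost, and the product is an isomer of the reactant: the step is a rearrangement of an allyl vinyl ether into an unsaturated ketone.

Each number in a solvent rests on single points at the gas-phase geometries, in electronic energy at B3LYP-D3(BJ)/def2-SVP, and is set against the gas phase; the barrier is counted from the minimum at the reactant end of the path; up to 0.5 kcal/mol counts as about the same. In the calculation, this rearrangement has a barrier of 27.5 kcal/mol in the gas phase. The conductor-like model lowers the barrier by 1.2 kcal/mol in acetonitrile and lowers it by 0.6 kcal/mol in toluene. SMD lowers the barrier by 1.0 kcal/mol in acetonitrile and lowers it by 0.8 kcal/mol in toluene. Which of the two continuum models is used, the conductor-like one or SMD, moves the barrier by no more than 0.5 kcal/mol for either solvent. The charges are IAO charges. The labelled atoms are, as drawn, the enol ether carbons C8 and C5, the oxygen O4, the cyclobutyl-bearing carbon C3 and the vinyl carbons C6 and C7; at them, C8-C7 forms, O4-C3 breaks, C5-O4 rises to a double bond, C3-C6 rises to a double bond, C8-C5 drops to a single bond and C6-C7 drops to a single bond. The labelled atoms bear about as much charge, whatever its sign, at the transition state as at the reactant end of the path. Of every 100 steps computed alike whose labelled atoms bear about as much charge, signs aside, at the transition state, acetonitrile in the conductor-like model lowers the barrier in 51, leaves it about the same in 33 and raises it in 16: this step is one of the 51 with the lower barrier; in SMD acetonitrile lowers this step's barrier.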